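The question is which bonds change between the labelled atoms in the step `c1coc([C:8]2=[CH:2][CH2:3][N:5]=[N:4][CH2:9]2)c1>>c1coc([C:8]([CH:2]=[CH2:3])=[CH2:9])c1.[N:4]#[N:5]`, and what its barrier comes to. In the reactant `c1coc([C:8]2=[CH:2][CH2:3][N:5]=[N:4][CH2:9]2)c1`, a double bond joins N4 and N5 inside a six-membered ring, and each nitrogen is bonded to a methylene carbon: N4 to C9, N5 to C3. C9 is bonded to C8, which bears a furan ring through the furan carbon next to its oxygen. C3 is bonded to C2, which carries one hydrogen, and C8 and C2 share the ring's carbon-carbon double bond. As drawn, from left to right, this step is a retro-Diels-Alder loss of dinitrogen from a 3,6-dihydropyridazine to a diene. Two bonds break: C9-N4 and C3-N5. The ring opens at both nitrogens, and N4 and N5 leave as dinitrogen, `[N:4]#[N:5]`, with N5-N4 now a triple bond. In the diene `[CH2:3]=[CH:2][C:8](=[CH2:9])c1ccco1`, C9-C8 and C2-C3 are the new double bonds, and C8-C2 drops to a single bond. C9 and C3 each end the diene as a terminal methylene group. In this class one molecule passes through the saddle point; level, geometries and harmonic frequencies: B3LYP-D3(BJ)/def2-SVP, gas phase; both barriers count from the reactant at its lowest located minimum. No vibration is ever at rest; what all of them keep at absolute zero is the zero-point energy, and its change enters the barrier. In electronic energy the barrier is 10.5 kcal/mol, with zero-point energy 8.7 kcal/mol: this step's correction comes to -1.8 kcal/mol. 337 steps counted for the class: a median correction of -1.8 kcal/mol, four in five between -2.0 kcal/mol and -1.6 kcal/mol; this step's correction lies inside that range. With only the electronic barrier of a further step in hand: take off 1.8 kcal/mol, keep 0.2 kcal/mol as margin; at least four of five counted steps lay inside. Applied here the rule yields 8.7 kcal/mol, the calculation 8.7 kcal/mol; that leaves 0.0 kcal/mol, which is inside the margin.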